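Take this reaction and read the groups off it: `[BH3-:7][NH3+:5].C[C@H](C1OCCO1)[CH:1]=[O:9]>>[BH2:7][NH2:5].C[C@H](C1OCCO1)[CH2:1][OH:9]`. As drawn, from left to right, this step is a transfer of two hydrogens from an amine borane to a carbonyl group. What sits on the reacting atoms? On the left you have the amine borane, with boron B7 joined to nitrogen N5. B7 carries three hydrogens, among them H7, and a formal negative charge; N5 carries three hydrogens, among them H5, and a formal positive charge. The other molecule is an aldehyde. Its carbon C1 holds one hydrogen and a double bond to oxygen O9. Next to C1 stands a stereogenic carbon bearing a hydrogen, a methyl group and a five-membered ring with two oxygen atoms, both bonded to the ring carbon attached there. Which bonds must change? H7 passes from B7 to C1: the B7-H7 bond breaks and the H7-C1 bond forms. H5 passes from N5 to O9: the H5-N5 bond breaks and the H5-O9 bond forms. C1-O9 drops to a single bond. What do you have on the right? C1 now holds two hydrogens and the hydroxyl group of an alcohol, O9 with the former H5. B7 and N5 each hold two hydrogens, and the formal charges are gone. A barrier is counted from the separated molecules; one level serves throughout, B3LYP-D3(BJ)/def2-SVP, and the energies are electronic; a solvent model enters by single points alone, on the geometries optimised in the gas phase. This step has a barrier of 6.0 kcal/mol in a conductor-like polarizable continuum model of acetonitrile and one of 7.4 kcal/mol in the SMD (solvation model based on density) continuum model of acetonitrile, a shift of +1.4 kcal/mol with the change of model. With 292 steps of this class counted, the same change of model shifts the barrier by +1.4 kcal/mol in the median, and by +1.1 kcal/mol to +1.6 kcal/mol in eight of ten; this step, itself counted, lies within that span. Should a further step of the class come up, the barrier in the conductor-like model of acetonitrile plus 1.4 kcal/mol serves as the estimate of the one in the SMD model of acetonitrile; the margin on that is 0.3 kcal/mol (so far does the span reach from its median); the margin tells how well the one model's barrier can stand in for the other's, nothing on either model's accuracy. For the step at hand, 6.0 kcal/mol plus 1.4 kcal/mol gives 7.4 kcal/mol, the very value computed in the SMD model of acetonitrile, to the tenth; had nothing been added, 1.4 kcal/mol would lie between the two. For steps of this kind the more reliable ωB97M-V/def2-TZVP puts the gas-phase barrier about 6 kcal/mol higher than B3LYP-D3(BJ)/def2-SVP does.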